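`N#Cc1cccc(-c2ccc[c:5](-[c:1]3[n:6][o:4][c:2](=O)[o:7]3)c2)c1`

What has to happen to the bonds C5-N6, C5-C1, N6-O4 and C2-O7 in `N#Cc1cccc(-c2ccc[c:5](-[c:1]3[n:6][o:4][c:2](=O)[o:7]3)c2)c1>>N#Cc1cccc(-c2ccc[c:5]([N:6]=[C:1]=[O:7])c2)c1.O=[C:2]=[O:4]`?

The step drawn here, read from left to right, is a loss of carbon dioxide from a dioxazolone to an isocyanate (the Lossen type).

Of the four bonds you name, one forms and three break. C5-N6 is the new bond, and it joins a benzene ring carbon directly to nitrogen. C5-C1 breaks, and the five-membered ring parts from the benzene ring at that point. N6-O4 breaks, and this opens the ring between its nitrogen and one of its oxygens. C2-O7 breaks as well, and the ring's carbonyl carbon parts from the oxygen that is bonded to C1. C1-O7 rises to a double bond, and O4-C2 rises to a double bond.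

The left side is one molecule made of two benzene rings joined by a single bond. One ring bears a cyano group meta to that link. The other bears the five-membered ring at C5, also meta to the link, and the ring's five atoms are C1, N6, O4, C2 and O7. C2 also carries a carbonyl oxygen. The right side is two molecules. One is the isocyanate, whose chain runs from C5 through N6 and C1 to O7. The other is carbon dioxide, in which C2 stands between O4 and the former carbonyl oxygen. Neither position ortho to C5 bears a substituent, and no hydrogen sits on any of the reacting atoms.

The level is B3LYP-D3(BJ)/def2-SVP in the gas phase, for geometries and harmonic frequencies too; the two reaction energies told here are taken between the separate, relaxed molecules of the two sides, as the product side's energy less the reactant side's; the class is one in which one molecule becomes two; 298.15 K, every species an ideal gas at 1 atm. The electronic reaction energy of this step, -41.4 kcal/mol, becomes -55.4 kcal/mol in free energy: the correction amounts to -14.0 kcal/mol. One molecule ends as two, so vibration has turned into free motion: the entropy term alone comes to -12.6 kcal/mol; zero-point energy and thermal enthalpy make up the other -1.4 kcal/mol of the correction. Class aside, over 8,144 computed steps in which one molecule becomes two, none larger than 24 non-hydrogen atoms, the corrections centre on a median of -15.1 kcal/mol, with four in five between -17.1 kcal/mol and -13.3 kcal/mol; for a step whose class is not counted, that gives: electronic reaction energy less 15.1 kcal/mol, margin 2.0 kcal/mol. That margin comes from the steps counted, most of which lose a small molecule, and does not hold for every class: many steps that split a molecule take off about 18 kcal/mol. Among 256 counted steps of this class the median correction is -14.1 kcal/mol; -14.6 kcal/mol to -13.7 kcal/mol holds four in five; the step told here stands inside that range. The finer rule puts the reaction energy in free energy of a further step of the class at its electronic reaction energy less 14.1 kcal/mol, margin 0.5 kcal/mol, as far as that range reaches from the median; both margins are on the correction between the two kinds of energy, neither on the level's own error. On this step the coarser rule gives -56.5 kcal/mol against -55.4 kcal/mol computed: 1.1 kcal/mol apart, inside the coarser rule's margin of 2.0 kcal/mol. Worked with the class's median, -41.4 kcal/mol less 14.1 kcal/mol comes to -55.5 kcal/mol, 0.1 kcal/mol from the computed -55.4 kcal/mol, inside the class's margin of 0.5 kcal/mol; on this step the class's rule is the closer of the two.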